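What sits on the reacting atoms of this step, `N[C:7](O)=[O:3].C[CH:4]=[CH2:5]>>C[CH:4]1[O:3][C:7](N)(O)[CH2:5]1`? In carbamic acid, C7 carries an amino group and a hydroxyl group and is doubly bonded to O3. In propene, C4 carries a methyl group and one hydrogen, and C5 is a methylene end with two hydrogens. A carbon-carbon bond forms, a carbon-oxygen bond forms, a carbon-carbon double bond becomes a single bond and a carbon-oxygen double bond becomes a single bond: this step and the other members of its class, steps that start from two molecules, taken from a public data set and computed anew, share this pattern of bonds. Membership goes by the changing bonds and by which of them share an atom, not by what else the molecules bear; the largest member has 10 non-hydrogen atoms. Now follow the labels with me. Which atoms become partners? C5, the methylene end, links to C7, the carbon of the acid, and the new bond C5-C7 forms. O3 links to C4, the carbon with the methyl group, and the new bond C4-O3 forms. And what becomes of the two double bonds? C4-C5 drops to a single bond, and C7-O3 drops to a single bond. At the saddle point, you have the reacting atoms in a ring of four atoms. What is new in the product? You find a four-membered ring containing one oxygen, running C4, O3, C7, C5. C7 now has four single bonds, to nitrogen, the hydroxyl oxygen, O3 and C5, and C4 is a ring carbon bearing the methyl group. On geometries from B3LYP-D3(BJ)/def2-SVP throughout: electronic energies in the gas phase, with barriers from the separated molecules. This step's barrier is 64.4 kcal/mol at B3LYP/def2-SVP and 59.3 kcal/mol at B3LYP-D3(BJ)/def2-SVP: it moves by -5.1 kcal/mol. Of its class 193 steps are computed alike: for them that move has a median of -5.7 kcal/mol, and eight of ten lie between -7.1 kcal/mol and -4.8 kcal/mol: this step lies inside that span. For a next step computed alike expect the barrier at B3LYP-D3(BJ)/def2-SVP within 1.4 kcal/mol of its barrier at B3LYP/def2-SVP plus the class's median: it held in eight of ten or more of these steps. If nothing is added, this step's barrier at B3LYP/def2-SVP is 5.1 kcal/mol off the one at B3LYP-D3(BJ)/def2-SVP; once the median is added the distance is 0.6 kcal/mol (the sum: 58.7 kcal/mol): within the allowance. This step is one of the 193 steps counted.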